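Start with the bonds to make and break, and read them off the drawing: `C/[N+:7]([O-:5])=[CH:8]/c1ccc(F)cc1.FC[C:3]#[CH:4]>>C[N:7]1[O:5][CH:4]=[C:3](CF)[C@H:8]1c1ccc(F)cc1`. Two bonds form, C8-C3 and O5-C4. As drawn, no bond breaks outright. What do you see instead? C8-N7 drops to a single bond, and C3-C4, drawn triple on the left, stands double in the product. Now look at the groups. C8 carries the fluorophenyl group, C3 carries the fluoromethyl group, and N7 carries a methyl group. The new ring has five members: N7, O5, C4, C3 and C8. The step drawn here, read from left to right, is a 1,3-dipolar cycloaddition of a nitrone to an alkyne.

Where were the structures found? The saddle point and the minima on both sides were optimised at B3LYP-D3(BJ)/def2-SVP, and at that saddle point the reacting atoms form a ring of five atoms. Every other level here is a single point on those structures. So you have three questions. How high is the barrier at each level? What reaction energy does each level give? And how far does each barrier lie from the number at the geometry's own level? One convention before any energy: what follows is electronic energy at B3LYP-D3(BJ)/def2-SVP in the gas phase, with each barrier counted from the separated molecules, wherever nothing else is named.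

How high is the saddle point, then? The calculation gives a barrier of 6.7 kcal/mol in electronic energy above the separated molecules at B3LYP-D3(BJ)/def2-SVP in the gas phase. Take the next level in line, and you get a barrier of 5.5 kcal/mol in electronic energy above the separated molecules at PBE0-D3(BJ)/def2-SVP//B3LYP-D3(BJ)/def2-SVP in the gas phase. Change the basis set on that level, and the result is a barrier of 11.0 kcal/mol in electronic energy above the separated molecules at PBE0-D3(BJ)/def2-TZVP//B3LYP-D3(BJ)/def2-SVP in the gas phase. Now stay on that basis set and take another functional, which yields a barrier of 11.7 kcal/mol in electronic energy above the separated molecules at ωB97M-V/def2-TZVP//B3LYP-D3(BJ)/def2-SVP in the gas phase. One further functional on that basis set gives you a barrier of 15.1 kcal/mol in electronic energy above the separated molecules at ωB97X-D/def2-TZVP//B3LYP-D3(BJ)/def2-SVP in the gas phase.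

Now the reaction energies, in the same order of levels. You start from a reaction energy of -48.3 kcal/mol in electronic energy between the separate, relaxed molecules of the two sides at B3LYP-D3(BJ)/def2-SVP in the gas phase. Next in line stands a reaction energy of -55.7 kcal/mol in electronic energy between the separate, relaxed molecules of the two sides at PBE0-D3(BJ)/def2-SVP//B3LYP-D3(BJ)/def2-SVP in the gas phase. With the basis set changed, you have a reaction energy of -49.2 kcal/mol in electronic energy between the separate, relaxed molecules of the two sides at PBE0-D3(BJ)/def2-TZVP//B3LYP-D3(BJ)/def2-SVP in the gas phase. The third level on the list brings a reaction energy of -49.5 kcal/mol in electronic energy between the separate, relaxed molecules of the two sides at ωB97M-V/def2-TZVP//B3LYP-D3(BJ)/def2-SVP in the gas phase. The list closes with a reaction energy of -47.1 kcal/mol in electronic energy between the separate, relaxed molecules of the two sides at ωB97X-D/def2-TZVP//B3LYP-D3(BJ)/def2-SVP in the gas phase.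

And the shifts in the barrier, level by level? Begin where the basis set stays as it was: going from B3LYP-D3(BJ)/def2-SVP to PBE0-D3(BJ)/def2-SVP//B3LYP-D3(BJ)/def2-SVP, in electronic energy in the gas phase, lowers the barrier, counted from the separated molecules, by 1.2 kcal/mol. Then change the basis set as well: going from B3LYP-D3(BJ)/def2-SVP to PBE0-D3(BJ)/def2-TZVP//B3LYP-D3(BJ)/def2-SVP, in electronic energy in the gas phase, raises the barrier, counted from the separated molecules, by 4.3 kcal/mol. For the next level, going from B3LYP-D3(BJ)/def2-SVP to ωB97M-V/def2-TZVP//B3LYP-D3(BJ)/def2-SVP, in electronic energy in the gas phase, raises the barrier, counted from the separated molecules, by 5.0 kcal/mol. And for the final one, going from B3LYP-D3(BJ)/def2-SVP to ωB97X-D/def2-TZVP//B3LYP-D3(BJ)/def2-SVP, in electronic energy in the gas phase, raises the barrier, counted from the separated molecules, by 8.4 kcal/mol.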